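`Clc1ccc([C:8]2=[CH:7][C@H:3]3[CH:5]=[CH:1][C@@H:4]2[CH2:11][CH2:9]3)cc1`

Read the groups off the drawing: a para-chlorophenyl group sits on C8, next to C4, in `Clc1ccc([C:8]2=[CH:7][C@H:3]3[CH:5]=[CH:1][C@@H:4]2[CH2:11][CH2:9]3)cc1>>Clc1ccc(-[c:8]2[cH:7][cH:3][cH:5][cH:1][cH:4]2)cc1.[CH2:11]=[CH2:9]`. As drawn, from left to right, this step is a retro-Diels-Alder loss of an alkene from a bicyclooctadiene to an arene. What is the reactant? It is a bicyclic diene with two bridgehead carbons, C3 and C4, each carrying one hydrogen. Three bridges join them. You can trace one through C7 and C8, linked by a double bond, a second through C5 and C1, also linked by a double bond, and a third through the methylene carbons C9 and C11, linked by a single bond. Are the two bridgeheads alike? They are not: C7, the neighbour of C3, carries a hydrogen, where C8 carries the aryl group. What stands on the product side? You find two separate molecules: para-chlorobiphenyl, in which C8 links the new benzene ring to the chlorinated ring, and ethene, made up of C11 and C9. Which bonds are gone? C3-C9 breaks and C4-C11 breaks. Which bonds are new? No new bond joins two atoms that were apart in the reactant. C11-C9 rises to a double bond. C3-C7, C3-C5, C8-C4 and C4-C1 gain double-bond character. C7-C8 and C1-C5 stand as double bonds in the reactant and as ring bonds of the arene. The energies are electronic, in the gas phase; each reaction energy is taken between the separate, relaxed molecules of the two sides; the two levels differ in how the energy is computed, not in the structures: the geometries are those of B3LYP-D3(BJ)/def2-SVP. From B3LYP-D3(BJ)/def2-SVP to B3LYP-D3(BJ)/def2-TZVP this step's reaction energy goes from -1.9 kcal/mol to -8.1 kcal/mol; that is a shift of -6.2 kcal/mol. For this class (149 counted steps), the median shift is -6.1 kcal/mol and eight of ten fall between -6.6 kcal/mol and -5.8 kcal/mol; among those counted, this step lies inside that span. With a further step of this class in hand, take 6.1 kcal/mol off its reaction energy at B3LYP-D3(BJ)/def2-SVP to estimate the one at B3LYP-D3(BJ)/def2-TZVP, give or take 0.5 kcal/mol, as far as that span reaches from the median; such a margin covers the move from one level to the other and says nothing of the error left at the second. This step by the rule: -1.9 kcal/mol less 6.1 kcal/mol comes to -8.0 kcal/mol; at B3LYP-D3(BJ)/def2-TZVP the calculation gives -8.1 kcal/mol, 0.1 kcal/mol away, inside the margin. B3LYP-D3(BJ)/def2-TZVP puts this step's reaction energy too low: on the same geometries ωB97M-V/def2-TZVP gives +1.4 kcal/mol.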